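The forecaster's first look fell on the two ends of the diazo unit in `CC(C)(C)OC(=O)[CH:2]=[N+:4]=[N-:8].C[C:7]#[C:6]C(F)F>>CC(C)(C)OC(=O)[C@@H:2]1[N:4]=[N:8][C:7](C)=[C:6]1C(F)F`. The forecaster reasoned that C2 would be the nucleophilic end and that N8 would be the electrophilic end. As drawn, from left to right, this step is a 1,3-dipolar cycloaddition of a diazo compound to an alkyne. Partner A is `CC(C)(C)OC(=O)[CH:2]=[N+:4]=[N-:8]`, which bears C2, N4 and N8, and partner B is `C[C:7]#[C:6]C(F)F`, which bears C6 and C7. Read off the drawing, C2 carries the ester group and one hydrogen, C6 carries the difluoromethyl group and C7 carries the methyl group. Two bonds form, C2-C6 and N8-C7, and a ring of five atoms closes through C2, N4, N8, C7 and C6. In the product C2 is a saturated ring carbon, N4 and N8 are joined by a double bond, and C6 and C7 are joined by a double bond.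

What should the substituents do to the two new bonds? The forecaster argued that the difluoromethyl group would make C6 the more electrophilic alkyne carbon, which is probably mistaken, since such a group usually makes the far carbon, here C7, the more electrophilic one. It expected C2-C6 to be the shorter forming bond at the transition state and N8-C7 to be the longer one. How high should the barrier be? The forecaster reasoned that the ester group would weaken the nucleophilic end of the diazo unit. It thought that the difluoromethyl group would take electron density from the alkyne. The forecaster concluded that the two partners would be an imperfect match and that this would show in the height of the barrier. And where on the path should the transition state lie? The forecaster reasoned that strongly exothermic bond making should place it early, with both forming bonds still long.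

Each of these questions needs its own number, and the height of the climb comes first. What follows is electronic energy at ωB97M-V/def2-TZVP on geometries from B3LYP-D3(BJ)/def2-SVP in the gas phase, with each barrier counted from the complex of the two partners, wherever nothing else is named. The calculation gives a barrier of 23.5 kcal/mol at ωB97M-V/def2-TZVP//B3LYP-D3(BJ)/def2-SVP in the gas phase, in electronic energy, above the complex of the two partners. The blind forecast of 20.0 kcal/mol for the barrier in electronic energy above the complex of the two partners at ωB97M-V/def2-TZVP//B3LYP-D3(BJ)/def2-SVP in the gas phase proved 3.5 kcal/mol too low.

Does a true saddle point stand at the top, and how many stages lie on the path? The saddle point has a single imaginary frequency of 438i cm-1, and along the path the bonds change in one stage. The forming carbon-carbon bond is the next thing to look at. The optimised structure has a C2-C6 distance of 2.22 Å at the transition state. The forecast of 2.22 Å for C2-C6 proved exactly right, which counts as a hit. For the forming bond to nitrogen, the same structure has an N8-C7 distance of 2.26 Å. The forecast of 2.55 Å for N8-C7 proved 0.29 Å too long. Where do these two distances end up? The path closes with a C2-C6 distance of 1.49 Å at the product end of the path and an N8-C7 distance of 1.44 Å. How do the two bonds share the motion across the saddle point? C2-C6 makes up 55% of the stretching of the two forming bonds in the imaginary mode, and N8-C7 makes up 45% of the stretching of the two forming bonds in the imaginary mode.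

Which pair of frontier orbitals stands closer in energy? The gap from the HOMO of partner A to the LUMO of partner B at B3LYP-D3(BJ)/def2-SVP, 7.0 eV, is larger than the gap from the HOMO of partner B to the LUMO of partner A at B3LYP-D3(BJ)/def2-SVP, 5.9 eV. What has happened to the charge of each partner by then? The bond orders are of Wiberg's kind, in the IAO basis and the charges are IAO charges, at B3LYP-D3(BJ)/def2-SVP. Partner A has given up 0.08 e of charge at the transition state, and partner B has taken up 0.08 e of charge at the transition state.

What remains of the bonds already present in the partners? The saddle point carries C2-N4 with a bond order of 1.26 at the transition state, C6-C7 with a bond order of 2.45 and N4-N8 with a bond order of 2.30. The new bonds appear as C2-C6 with a bond order of 0.30 and N8-C7 with a bond order of 0.28. What separates the two ends of the path in energy? The calculation puts there a -44.9 kcal/mol reaction energy at ωB97M-V/def2-TZVP//B3LYP-D3(BJ)/def2-SVP in the gas phase, in electronic energy, between the minima at the two ends of the path. The last question is how far the bonds have come at the saddle point. C2-C6 has made 30% of its change in bond order at the transition state, and N8-C7 has made 26% of its change in bond order. The two forming bonds have made 28% of their change in bond order on average. The blind forecast that the transition state would be early holds: the transition state is early.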